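`O=c1[nH]c(=O)n([C@H]2C[C@H](O)[C@@H](CO)O2)cc1[C:7](Cl)=[CH2:5].C[C:4](C)C`

Bonds to make and break: C5-C4 and C5-C7, in this reaction as drawn: `O=c1[nH]c(=O)n([C@H]2C[C@H](O)[C@@H](CO)O2)cc1[C:7](Cl)=[CH2:5].C[C:4](C)C>>C[C:4](C)(C)[CH2:5][C:7](Cl)c1cn([C@H]2C[C@H](O)[C@@H](CO)O2)c(=O)[nH]c1=O`. The drawing shows an attack of a carbon radical at the unsubstituted end of a vinyl arene. C5-C4 forms. C5-C7 turns into a single bond. Nothing else in the drawing is made or broken, and no bond is lost outright.

Now the neighbours of the reacting atoms. C5 is the methylene end, with two hydrogens and C7 as its only partners. C7 carries the chlorine and a carbon of the six-membered ring with the two carbonyl groups. C4 is the central carbon of the tert-butyl radical, with three methyl groups on it. In the product, C4 has four carbon neighbours, and the radical centre stands on C7, next to the chlorine and the ring.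

What do I need to pin down? How long is the forming bond at the saddle point? How far has C5-C7 stretched there? What is the barrier, and where does the step end?

The substrate's double bond comes out with C5-C7 at 1.33 Å at the reactant end. For the new bond and the old double bond, the computed geometry has C5-C4 measuring 2.35 Å at the transition state, beside C5-C7 at 1.35 Å at the saddle. The finished bonds show C5-C4 at 1.55 Å at the product end and C5-C7 measuring 1.49 Å at the product end.

Now the energy. The origin of both energies and geometries is a neural network potential, OrbMol v2. For the height, the zero is the partners' complex, with gas-phase free energy (298 K and 1 atm, Grimme's treatment of low modes). The addition has a barrier that comes to 3.9 kcal/mol. The step closes with a reaction energy of -25.9 kcal/mol from start to end of the path. Just one starting conformer and arrangement of the partners was followed. The potential stands in for ωB97M-V/def2-TZVPD.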